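`C=C[N:3]=[N+:2]=[N-:7].CC(=O)OCC[C:9]#[CH:6]>>C=C[n:3]1[n:2][n:7][c:9](CCOC(C)=O)[cH:6]1`

`C=C[N:3]=[N+:2]=[N-:7].CC(C)OC[C:9]#[CH:6]>>C=C[n:3]1[n:2][n:7][c:9](COC(C)C)[cH:6]1`

The two reactions drawn here belong to one class: read from left to right, each is a 1,3-dipolar cycloaddition of an azide to an alkyne.

A single group separates the two structures: the acetoxymethyl member has an acetoxymethyl group where the isopropoxy member has an isopropoxy group. The rest of the drawing is shared. The azide in both is vinyl azide, a chain of three nitrogens with the vinyl group on N3, then the central N2, then the end nitrogen N7. The other partner in both is a terminal alkyne: C6 carries the hydrogen and C9 carries the side chain. Two bonds form, N3-C6 and N7-C9, and no bond is drawn as breaking. That side chain starts with a methylene on C9, and the changed group hangs on this methylene. The changed group therefore sits not on C9, which gains a bond, but on the atom next to C9. In the acetoxymethyl member a carbon of the group is bonded to the methylene, and the ester oxygen lies beyond it. In the isopropoxy member the ether oxygen is bonded to the methylene directly. Each product is a five-membered triazole ring with the vinyl group on a ring nitrogen. The ring atoms are N3, N2, N7, C9 and C6; C6 keeps its hydrogen and C9 keeps the side chain.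

All barriers here are electronic energies in the gas phase; gaps of 1.0 kcal/mol or less are left uncalled; the energies at both levels rest on the geometries optimised at B3LYP-D3(BJ)/def2-SVP; either member's barrier starts from the separated molecules.

For the acetoxymethyl member the barrier at M06-2X/def2-TZVP is 23.4 kcal/mol, for the isopropoxy member it is 21.8 kcal/mol; the isopropoxy member's is the lower by 1.6 kcal/mol.

At ωB97M-V/def2-TZVP, the acetoxymethyl member has a barrier of 20.6 kcal/mol and the isopropoxy member one of 19.2 kcal/mol, a gap of 1.4 kcal/mol with the isopropoxy member as the lower.

The barriers move by -2.8 kcal/mol for the acetoxymethyl member and by -2.6 kcal/mol for the isopropoxy member between M06-2X/def2-TZVP and ωB97M-V/def2-TZVP; the gap between the two, counted as the isopropoxy member's barrier less the acetoxymethyl member's, changes from -1.6 kcal/mol to -1.4 kcal/mol, by 0.2 kcal/mol.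

Among 697 counted pairs that 504 reactions of the class form, barriers move by 2.6 kcal/mol in the median, gaps by 0.1 kcal/mol, each taken without its sign; in eight of ten pairs the gap moves by 0.3 kcal/mol at most; of the 364 pairs with a called gap at M06-2X/def2-TZVP the order is the same at ωB97M-V/def2-TZVP for 344, the other way round for none and too close to call for 20; this pair is one of those counted.

Turning to a further pair of the class, the gap at ωB97M-V/def2-TZVP is usually found within 0.3 kcal/mol of the gap at M06-2X/def2-TZVP; against a gap's 0.1 kcal/mol, a barrier's own median move is 2.6 kcal/mol: twice as much or more; how true either level is lies outside these numbers.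

Here the gap moves by 0.2 kcal/mol, which is within the allowance of 0.3 kcal/mol; and the order stands: the lower barrier is the isopropoxy member's at M06-2X/def2-TZVP and at ωB97M-V/def2-TZVP.

How often such an estimate holds was counted on some computed cases of the class; for further cases it may hold less often.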